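`C[C@:8](c1ccccc1)([CH3:9])[O:7][CH:1]=[O:2]`

Start with what sits on the reacting atoms. C8 carries a methyl group, a phenyl ring and C9, itself a methyl carbon, and it is tied through O7 to the formyl carbon C1. C1 bears the carbonyl oxygen O2, and H9 is one of the hydrogens on C9. Here is the step as drawn: `C[C@:8](c1ccccc1)([CH3:9])[O:7][CH:1]=[O:2]>>C[C:8](c1ccccc1)=[CH2:9].[O:7]=[CH:1][OH:2]`.

As drawn, from left to right, this step is an ester pyrolysis (syn elimination of an acid from a carboxylic or carbonic ester).

Which bonds change? You can read that off the two sides. H9-O2 forms, while H9-C9 and C8-O7 break. C9-C8 rises to a double bond, O7-C1 rises to a double bond, and C1-O2 drops to a single bond. The reacting atoms H9, C9, C8, O7, C1 and O2 form a ring of six atoms at the transition state.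

How high should the climb be? The forecaster reasoned that positive character building at C8 would be eased by the methyl group and the phenyl ring. It expected conjugation of the new double bond with the phenyl ring to ease the transition state further. It reasoned that breaking a carbon-hydrogen bond and a carbon-oxygen bond in one step would work against all this.

And where should the step end? The forecaster reasoned that electronic energy would credit nothing for one molecule becoming two. It expected the lost carbon-oxygen bond to outweigh the conjugation, and it expected the products to lie above the reactant.

Now for what the calculation says. Energies are given in electronic energy at ωB97M-V/def2-TZVP//B3LYP-D3(BJ)/def2-SVP in the gas phase, unless something else is named, and a barrier is counted from the reactant at its lowest located minimum. In the calculation this step has a barrier of 44.0 kcal/mol in electronic energy above the reactant at its lowest located minimum at ωB97M-V/def2-TZVP//B3LYP-D3(BJ)/def2-SVP in the gas phase. The blind forecast of 36.0 kcal/mol for the barrier in electronic energy above the reactant at its lowest located minimum at ωB97M-V/def2-TZVP//B3LYP-D3(BJ)/def2-SVP in the gas phase came out 8.0 kcal/mol too low.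

What happens to that number when you keep the structures and change the level? The barrier in electronic energy above the reactant at its lowest located minimum in the gas phase, always with the saddle point and the minima on both sides as optimised at B3LYP-D3(BJ)/def2-SVP, comes to 37.7 kcal/mol at B3LYP-D3(BJ)/def2-SVP, 39.3 kcal/mol at B3LYP-D3(BJ)/6-31G(d), 46.5 kcal/mol at M06-2X/6-311+G(d,p), 39.7 kcal/mol at PBE0-D3(BJ)/def2-TZVP and 44.0 kcal/mol at ωB97M-V/def2-TZVP.

How far does each level move from the reference? Take them one at a time. Set against B3LYP-D3(BJ)/def2-SVP, B3LYP-D3(BJ)/6-31G(d)//B3LYP-D3(BJ)/def2-SVP raises the barrier, counted from the reactant at its lowest located minimum, by 1.6 kcal/mol, both in electronic energy in the gas phase. Set against B3LYP-D3(BJ)/def2-SVP, PBE0-D3(BJ)/def2-TZVP//B3LYP-D3(BJ)/def2-SVP raises the barrier, counted from the reactant at its lowest located minimum, by 2.0 kcal/mol, both in electronic energy in the gas phase. Set against B3LYP-D3(BJ)/def2-SVP, M06-2X/6-311+G(d,p)//B3LYP-D3(BJ)/def2-SVP raises the barrier, counted from the reactant at its lowest located minimum, by 8.8 kcal/mol, both in electronic energy in the gas phase.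

Where does the step lead? The path has a 6.3 kcal/mol reaction energy in electronic energy between the minima at the two ends of the path at ωB97M-V/def2-TZVP//B3LYP-D3(BJ)/def2-SVP in the gas phase. The calculation also gives a 5.3 kcal/mol reaction energy in electronic energy between the minima at the two ends of the path at B3LYP-D3(BJ)/def2-SVP in the gas phase. You then meet a 16.7 kcal/mol reaction energy in electronic energy between the separate, relaxed molecules of the two sides at ωB97M-V/def2-TZVP//B3LYP-D3(BJ)/def2-SVP in the gas phase. The blind forecast of 6.0 kcal/mol for the reaction energy in electronic energy between the separate, relaxed molecules of the two sides at ωB97M-V/def2-TZVP//B3LYP-D3(BJ)/def2-SVP in the gas phase came out 10.7 kcal/mol too low.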